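The first thought comes on seeing the structures: `c12c([nH:2][c:3](cc1Sc1ccccc1F)=[O:1])c([N+]([O-])=O)ccc2.[OH2:5]>>O=[N+]([O-])c1cccc2c(Sc3ccccc3F)c[c:3]([n:2]c12)[OH:1].[OH2:5]`.

The forecaster pictured one water lying across the amide edge of the quinolone ring. It reasoned that this water would hand H5 to O1 and take H2 from N2 in one cyclic shuttle.

In kind, the step is a proton shift from a nitrogen to the oxygen of the carbonyl group beside it, with water carrying the proton.

The forecaster was given the structures, the changing bonds, the method and what was asked, and no number.

How high should the barrier be? The forecaster reasoned that the cyclic relay would spare the step the cost of a direct, unassisted shift. Three things should push the barrier up again. The forecaster expected the drawn reactant to be favoured in the gas phase and the step to be uphill. It thought the fused benzo ring would shrink what the new hydroxy ring gains. The nitro group beside N2 was thought to hold H2 in the reactant, and that hold would have to be given up. The same nitro group should also make the nitrogen-hydrogen bond more acidic, which should help H2 to leave. The remote aryl thio group should matter little. Zero-point loss in the two moving protons should bring the free energy barrier down somewhat. The forecaster concluded with one figure for the barrier.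

How far should the bonds stretch at the transition state? The forecaster reasoned that an uphill step should have a somewhat late transition state with both protons in flight. It thought the nitro group would make N2 a weak base, but it expected N2-H2 to stretch all the same. H5-O5 should stretch too, toward the basic O1.

Now the calculation, and the barrier. Both geometries and energies come from the neural network potential OrbMol v2. The potential was built to copy ωB97M-V/def2-TZVPD. Every electronic energy includes a correction from a small network taught on related steps at the potential's target DFT level. Gas-phase free energy (low modes treated after Grimme, 298 K, 1 atm) is meant, measured from the complex of both partners. The step has a barrier of 15.3 kcal/mol. The blind guess of 15.0 kcal/mol for the barrier was 0.3 kcal/mol too low. For the step as a whole, the computation gives a 3.3 kcal/mol reaction energy between the two end minima, the products staying together as one complex. The start is one located arrangement of the partners, in one conformer, which need not be the lowest.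

What do the bonds look like at the saddle point? GFN2-xTB provided the bond orders, of Wiberg's kind. The two bonds that form to hydrogen appear as O1-H5 with a bond order of 0.35 at the transition state and H2-O5 with a bond order of 0.49. The two bonds that break appear as N2-H2 with a bond order of 0.37 and H5-O5 with a bond order of 0.49. On the carbonyl group the computation returns O1-C3 with a bond order of 1.38.

And the lengths of the new bonds? At the carbonyl oxygen the computed geometries give O1-H5 at 1.26 Å at the saddle point beside O1-H5 of length 0.99 Å at the product end of the path. At the water oxygen they give an H2-O5 length of 1.19 Å in the transition structure beside an H2-O5 length of 0.97 Å at the end of the path. H2-O5 at the saddle point, 1.19 Å, is shorter than O1-H5, 1.26 Å.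

There remain the bonds that break. At the nitrogen the computation yields N2-H2 of length 1.02 Å at the reactant end and N2-H2 at 1.32 Å at the transition state. The guess of 1.29 Å for N2-H2 came out 0.03 Å too short.

On the water, the optimised structures carry H5-O5 at 0.97 Å at the reactant end and H5-O5 at 1.17 Å at the saddle point. The forecast of 1.20 Å for H5-O5 lay 0.03 Å too long. A hydrogen bond that is not drawn joins H2 to a nitro oxygen (four bonds from N2) at all three points. The correction enters the electronic energy only, and the thermal terms are the potential's own.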